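Here is the step on the board: `CC(=O)C[N:8]1CCCC1.C[CH2:9][Cl:7]>>CC(=O)C[N+:8]1([CH2:9]C)CCCC1.[Cl-:7]`. Let us read the left side before anything else. The amine carries a five-membered ring. N8 belongs to that ring, and its third substituent is a methylene that bears a ketone group. C9 is a methylene carbon with a methyl group on one side and Cl7 on the other. The labels tell us that N8-C9 forms and C9-Cl7 breaks, so two neutral molecules end as a cation and a chloride.

As drawn, from left to right, this step is a Menshutkin reaction (an amine with an alkyl halide).

What might we read from these structures about the height of the climb? One would expect N8 to be fairly accessible, since the ring would tie back two of its substituents. The forecaster reasoned that the ketone one carbon away would make the amine a weaker nucleophile. The methyl group on C9 should slow the attack a little, and chloride should leave moderately well with help from the continuum. The forecaster concluded that the barrier would lie somewhat above that of the simplest amine with a methyl halide. The forecaster also judged that the continuum would make the formation of the ions a downhill step. It reasoned that the electron-poor amine and an undersolvated bare chloride would limit how far downhill the step would go.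

To put a number on the climb, we first agree on our terms: unless something else is named, barriers are counted from the separated molecules and given in electronic energy, in a conductor-like polarizable continuum model of acetonitrile, at ωB97M-V/def2-TZVP//B3LYP-D3(BJ)/ma-def2-SVP (with p functions on hydrogen); the geometries were optimised in that medium too. For the climb itself, the calculation gives a barrier of 16.4 kcal/mol at ωB97M-V/def2-TZVP//B3LYP-D3(BJ)/ma-def2-SVP (with p functions on hydrogen) in a conductor-like polarizable continuum model of acetonitrile, in electronic energy, above the separated molecules. The blind forecast of 26.0 kcal/mol for the barrier in electronic energy above the separated molecules at ωB97M-V/def2-TZVP//B3LYP-D3(BJ)/ma-def2-SVP (with p functions on hydrogen) in a conductor-like polarizable continuum model of acetonitrile proved 9.6 kcal/mol too high.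

Now, from where do we count? The two partners also form a complex at the reactant end of the path, and that minimum is a starting point of its own. Taking that minimum as our zero, we have a barrier of 17.6 kcal/mol at ωB97M-V/def2-TZVP//B3LYP-D3(BJ)/ma-def2-SVP (with p functions on hydrogen) in a conductor-like polarizable continuum model of acetonitrile, in electronic energy, above the complex of the two partners. The level of the geometries lets us set the two zeros side by side. Counted from the complex of the two partners the barrier in electronic energy at B3LYP-D3(BJ)/ma-def2-SVP (with p functions on hydrogen) in a conductor-like polarizable continuum model of acetonitrile is 2.5 kcal/mol higher than counted from the separated molecules. The depth of the complex is no sharp number here: in a double-zeta basis close partners borrow each other's basis functions, and that lowers both the complex and the transition state by a few kcal/mol against the separated molecules.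

Next we leave every structure where it stands and change only the method. With the saddle point and the minima on both sides kept as optimised at B3LYP-D3(BJ)/ma-def2-SVP (with p functions on hydrogen), the barrier in electronic energy above the separated molecules in a conductor-like polarizable continuum model of acetonitrile comes to 8.7 kcal/mol at B3LYP-D3(BJ)/ma-def2-SVP (with p functions on hydrogen), 11.7 kcal/mol at B3LYP-D3(BJ)/def2-TZVP, 16.6 kcal/mol at ωB97X-D/def2-TZVP and 16.4 kcal/mol at ωB97M-V/def2-TZVP.

Where does the step lead once the chloride has gone? The path spans a reaction energy of -24.6 kcal/mol at B3LYP-D3(BJ)/ma-def2-SVP (with p functions on hydrogen) in a conductor-like polarizable continuum model of acetonitrile, in electronic energy, between the minima at the two ends of the path. The path also spans a reaction energy of -20.0 kcal/mol at ωB97M-V/def2-TZVP//B3LYP-D3(BJ)/ma-def2-SVP (with p functions on hydrogen) in a conductor-like polarizable continuum model of acetonitrile, in electronic energy, between the minima at the two ends of the path. We find a reaction energy of -15.0 kcal/mol at ωB97M-V/def2-TZVP//B3LYP-D3(BJ)/ma-def2-SVP (with p functions on hydrogen) in a conductor-like polarizable continuum model of acetonitrile, in electronic energy, between the separate, relaxed molecules of the two sides. The blind forecast of -6.0 kcal/mol for the reaction energy in electronic energy between the separate, relaxed molecules of the two sides at ωB97M-V/def2-TZVP//B3LYP-D3(BJ)/ma-def2-SVP (with p functions on hydrogen) in a conductor-like polarizable continuum model of acetonitrile proved 9.0 kcal/mol too high.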